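A forecaster given this step has the structures, the list of changing bonds, the level and the medium to go on, and no number from the calculation. The drawing is `Brc1ccc([C:4]2=[CH:1][CH:6]=[CH:3][C@@H:5]2[SiH3:2])cc1>>Brc1ccc([C@:4]2([SiH3:2])[CH:5]=[CH:3][CH:6]=[CH:1]2)cc1`. In the reactant the five-membered ring carries the silyl group on C5, which also holds a hydrogen, and a bromophenyl group on the neighbouring carbon C4. C4 is doubly bonded to C1, and C6 is doubly bonded to C3. In the product C4 carries both the silyl group and the bromophenyl group. Si2-C4 forms and Si2-C5 breaks; C5-C3 and C1-C6 rise to double bonds, and C4-C1 and C6-C3 drop to single bonds. As drawn, from left to right, this step is a [1,5]-sigmatropic shift of a silyl group around a cyclopentadiene ring.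

The forecaster reasoned that a soft, polarisable silicon atom with low-lying empty orbitals should span both carbons comfortably. It thought that the shift should be intrinsically easy on this ring. The forecaster argued that the bromophenyl group on C4 would give up its conjugation with the diene on moving to a saturated carbon. It reasoned that losing that conjugation and building the quaternary centre should push the barrier up. The forecaster judged that the step would be uphill, and that the transition state would therefore be late. It expected silicon to stand at stretched but clearly bonding distances from both carbons, with the forming contact to C4 slightly the shorter of the two.

The energies come first. As a convention, barriers are counted from the reactant at its lowest located minimum; unless something else is named they are given in electronic energy with zero-point energy, in the gas phase, at ωB97M-V/def2-TZVP//B3LYP-D3(BJ)/def2-SVP. Between the two ends of the step lies a 5.3 kcal/mol reaction energy in electronic energy with zero-point energy between the separate, relaxed molecules of the two sides at ωB97M-V/def2-TZVP//B3LYP-D3(BJ)/def2-SVP in the gas phase. For the climb itself, the calculation finds a barrier in electronic energy with zero-point energy above the reactant at its lowest located minimum at ωB97M-V/def2-TZVP//B3LYP-D3(BJ)/def2-SVP in the gas phase that comes to 14.1 kcal/mol. The blind forecast of 17.0 kcal/mol for the barrier in electronic energy with zero-point energy above the reactant at its lowest located minimum at ωB97M-V/def2-TZVP//B3LYP-D3(BJ)/def2-SVP in the gas phase was 2.9 kcal/mol too high.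

The geometry of the silicon contacts comes next. The path opens with Si2-C5 measuring 1.92 Å at the reactant end of the path. The optimised saddle point has Si2-C5 measuring 2.18 Å at the transition state. The forecast of 2.26 Å for Si2-C5 was 0.08 Å too long, which counts as a hit. For the contact to the receiving carbon, the same structure has Si2-C4 measuring 2.16 Å. The forecast of 2.20 Å for Si2-C4 was 0.04 Å too long, which counts as a hit. The path closes with Si2-C4 measuring 1.95 Å at the product end of the path. The saddle point carries a single imaginary frequency of 330i cm-1. In that motion, Si2-C4 makes up 48% of the stretching of the two forming and breaking bonds in the imaginary mode, and Si2-C5 makes up 52% of the stretching of the two forming and breaking bonds in the imaginary mode.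

By bond order is meant the Wiberg bond order in the IAO basis, by charge the IAO charge, at B3LYP-D3(BJ)/def2-SVP. The two contacts at silicon appear as Si2-C4 with a bond order of 0.41 at the transition state and Si2-C5 with a bond order of 0.41. Around the ring the saddle point has C5-C3 with a bond order of 1.36 and C1-C6 with a bond order of 1.47. The remaining two ring bonds appear as C4-C1 with a bond order of 1.28 and C6-C3 with a bond order of 1.42. Silicon carries 0.65 e on Si2 at the reactant end of the path and then 0.69 e on Si2 at the transition state. The carbon it leaves has -0.36 e on C5 at the reactant end of the path and then -0.24 e on C5 at the transition state. The carbon it reaches has -0.01 e on C4 at the reactant end of the path and then -0.10 e on C4 at the transition state.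

What remains is the position of the saddle point on the path. Si2-C4 stands at 53% of its change in bond order, and Si2-C5 stands at 54% of its change in bond order. On average the two forming and breaking bonds stand at 54% of their change in bond order, with a synchronicity of 1.00 at the transition state. Along the path the bonds change in one stage. The blind forecast that the transition state would be late does not hold: this is a central transition state.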